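If one saddle point can be quoted as several numbers, which of them is the barrier of this step?

Start with the bonds, and take your time over them: in `C/[N:2]=[CH:8]/[CH:4]=[CH:1]\[O:9][Si:6](C)(C)c1ccoc1>>C[N:2](/[CH:8]=[CH:4]\[CH:1]=[O:9])[Si:6](C)(C)c1ccoc1`, N2-Si6 forms and O9-Si6 breaks. Between N2 and O9 the chain runs through C8, C4 and C1. N2-C8 drops to a single bond, C8-C4 rises to a double bond, C4-C1 drops to a single bond and C1-O9 rises to a double bond. Si6 keeps its two methyl groups and its five-membered ring throughout. As drawn, from left to right, this step is a 1,5-shift of a silyl group from oxygen to nitrogen.

That leaves several things to ask. How high is the saddle point above the reactant? What happens to that figure when the kind of energy changes, when the level of theory changes, and when a solvent surrounds the molecule? The answers need a common reference. Unless something else is named, an energy here is an electronic energy at ωB97M-V/def2-TZVP on geometries from B3LYP-D3(BJ)/def2-SVP in the gas phase, and a barrier is counted from the reactant at its lowest located minimum. On that footing the step faces a barrier of 7.6 kcal/mol in electronic energy above the reactant at its lowest located minimum at ωB97M-V/def2-TZVP//B3LYP-D3(BJ)/def2-SVP in the gas phase.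

Now walk through the kinds of energy, one at a time. The first correction gives a barrier of 8.4 kcal/mol in electronic energy with zero-point energy above the reactant at its lowest located minimum at ωB97M-V/def2-TZVP//B3LYP-D3(BJ)/def2-SVP in the gas phase. Next stands a barrier of 7.3 kcal/mol in enthalpy above the reactant at its lowest located minimum at ωB97M-V/def2-TZVP//B3LYP-D3(BJ)/def2-SVP in the gas phase. The quantity that enters a rate constant comes next: what it costs, at constant temperature and pressure, to bring a mole of molecules to the saddle point. With every mode treated as harmonic, the calculation arrives at a barrier of 11.0 kcal/mol in free energy (harmonic, 1 atm) above the reactant at its lowest located minimum at ωB97M-V/def2-TZVP//B3LYP-D3(BJ)/def2-SVP in the gas phase. Handling the low modes in another way gives a barrier of 10.0 kcal/mol in free energy (low modes after Grimme, 1 atm) above the reactant at its lowest located minimum at ωB97M-V/def2-TZVP//B3LYP-D3(BJ)/def2-SVP in the gas phase. The standard state is the final choice in this row. For the harmonic treatment the step has a barrier of 11.0 kcal/mol in free energy (harmonic, 1 M) above the reactant at its lowest located minimum at ωB97M-V/def2-TZVP//B3LYP-D3(BJ)/def2-SVP in the gas phase. For the treatment of the low modes it has a barrier of 10.0 kcal/mol in free energy (low modes after Grimme, 1 M) above the reactant at its lowest located minimum at ωB97M-V/def2-TZVP//B3LYP-D3(BJ)/def2-SVP in the gas phase.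

Next, keep the geometries and change the method. Side by side, the barrier in electronic energy above the reactant at its lowest located minimum in the gas phase, always with the saddle point and the minima on both sides as optimised at B3LYP-D3(BJ)/def2-SVP, comes to 7.6 kcal/mol at B3LYP-D3(BJ)/def2-SVP, 8.7 kcal/mol at B3LYP-D3(BJ)/def2-TZVP, 6.8 kcal/mol at M06-2X/6-31G(d), 7.6 kcal/mol at ωB97X-D/def2-SVP and 7.6 kcal/mol at ωB97M-V/def2-TZVP. How does each method compare with the level that supplied the geometries? In the first comparison, set against B3LYP-D3(BJ)/def2-SVP, B3LYP-D3(BJ)/def2-TZVP//B3LYP-D3(BJ)/def2-SVP raises the barrier, counted from the reactant at its lowest located minimum, by 1.1 kcal/mol, both in electronic energy in the gas phase. In the second, set against B3LYP-D3(BJ)/def2-SVP, M06-2X/6-31G(d)//B3LYP-D3(BJ)/def2-SVP moves the barrier, counted from the reactant at its lowest located minimum, by 0.8 kcal/mol, which counts as about the same, both in electronic energy in the gas phase. In the third, set against B3LYP-D3(BJ)/def2-SVP, ωB97X-D/def2-SVP//B3LYP-D3(BJ)/def2-SVP moves the barrier, counted from the reactant at its lowest located minimum, by 0.0 kcal/mol, which counts as about the same, both in electronic energy in the gas phase.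

The last setting is the surrounding medium. What does a continuum around the molecule do to the figure? Going from the gas phase to a conductor-like polarizable continuum model of acetonitrile at B3LYP-D3(BJ)/def2-SVP, in electronic energy, lowers the barrier, counted from the reactant at its lowest located minimum, by 1.6 kcal/mol. Alongside that, going from the gas phase to the SMD (solvation model based on density) continuum model of acetonitrile at B3LYP-D3(BJ)/def2-SVP, in electronic energy, lowers the barrier, counted from the reactant at its lowest located minimum, by 1.7 kcal/mol. Now take the other solvent. Here, going from the gas phase to a conductor-like polarizable continuum model of toluene at B3LYP-D3(BJ)/def2-SVP, in electronic energy, moves the barrier, counted from the reactant at its lowest located minimum, by 0.9 kcal/mol, which counts as about the same. Its second model completes the set: going from the gas phase to the SMD (solvation model based on density) continuum model of toluene at B3LYP-D3(BJ)/def2-SVP, in electronic energy, moves the barrier, counted from the reactant at its lowest located minimum, by 0.8 kcal/mol, which counts as about the same.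

Where does the step lead? Si6 is now bonded to N2 in `CN(/C=C\C=O)[Si](C)(C)c1ccoc1`. The path shows a reaction energy of -0.2 kcal/mol in electronic energy between the minima at the two ends of the path at B3LYP-D3(BJ)/def2-SVP in the gas phase. The step has a reaction energy of 0.9 kcal/mol in electronic energy between the minima at the two ends of the path at ωB97M-V/def2-TZVP//B3LYP-D3(BJ)/def2-SVP in the gas phase.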